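On seeing the structures, the forecaster thought of a methyl group handed from an oxygen to a nitrogen inside one molecule. Let me put the structures in front of you before we take up that thought. The reactant is `[H]/N=[N:7]\[C:3](=O)[O:2][CH3:5]`, and the products are `[H]/N=[N:7]/[CH3:5]` and `O=[C:3]=[O:2]`. What has to change between these pictures? C5-N7 forms. C5-O2 breaks. C3-N7 breaks. Count the reacting atoms, O2, C3, N7 and C5, and you have a ring of four atoms at the transition state.

Now back to the forecaster. The forecaster pictured the lone pair on N7 attacking the methyl carbon, with O2 as the leaving group. It reasoned that a displacement on a saturated carbon held in a four-membered arrangement should be costly, since the angle at the methyl carbon would be unfavourable. The forecaster argued that the release of carbon dioxide would take something off that cost. It also thought that the bond from the carbonyl carbon to the nitrogen would be weak. On the barrier, the forecaster concluded that the cost of the methyl shift would still decide the matter.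

Where would the methyl carbon sit at the saddle point? The forecaster expected both partial bonds to C5 to be stretched, with the bond to the oxygen the shorter of the two in its guess. The forecaster judged bond making and bond breaking at the methyl carbon to be balanced, so it expected a central transition state.

Now you can look at the geometry of the saddle point itself. The calculation gives lengths of 2.24 Å for C5-N7 and 2.16 Å for C5-O2 and 1.56 Å for C3-N7 at the transition state. How much bonding is left in each contact? A word on the measure comes before the answer: the bond orders are of Wiberg's kind, in the IAO basis and the charges are IAO charges, at B3LYP-D3(BJ)/def2-SVP on the data set's geometries. For the methyl carbon the calculation gives a bond order of 0.37 for C5-N7 at the transition state and a bond order of 0.39 for C5-O2. The bond that holds the carbon dioxide unit to the nitrogen shows a bond order of 0.75 for C3-N7, and the carbon-oxygen bond within that unit shows a bond order of 1.44 for C3-O2. On how far each of the three has come: C5-N7 stands at 35% of its change in bond order, C5-O2 stands at 59% of its change in bond order, and C3-N7 stands at 27% of its change in bond order. On the pair at the methyl carbon: C5-O2 is further along than C5-N7 at the transition state. For the whole set, the three forming and breaking bonds have made 40% of their change in bond order on average at the transition state, and the calculation gives a synchronicity of 0.77 at the transition state.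

How high does this four-membered saddle point stand? You need a convention before any energy: what follows is electronic energy at B3LYP-D3/TZVP in the gas phase wherever nothing else is named, with each barrier counted from the reactant as the data set optimised it on its own. The energies are the RGD1 data set's own, at B3LYP-D3/TZVP; the set assigned the saddle point to this reaction with a trained classifier and reports no path followed from it at a DFT level; bond orders and charges are ours, at B3LYP-D3(BJ)/def2-SVP on the data set's geometries. The calculation gives a barrier of 49.7 kcal/mol in electronic energy at B3LYP-D3/TZVP in the gas phase (above the reactant as the data set optimised it on its own). For the two sides set against each other it gives a reaction energy of -18.0 kcal/mol in electronic energy at B3LYP-D3/TZVP in the gas phase (between the molecules of the two sides, each as the data set optimised it on its own). And the way back? There the calculation gives a reverse barrier of 67.7 kcal/mol in electronic energy at B3LYP-D3/TZVP in the gas phase (above the separate products, each as the data set optimised it on its own).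

That leaves the guesses, which we take one at a time. On the height of the saddle point: the blind forecast of 50.0 kcal/mol for the barrier in electronic energy at B3LYP-D3/TZVP in the gas phase (above the reactant as the data set optimised it on its own) came out 0.3 kcal/mol too high, which counts as a hit. On the forming bond: the blind forecast of 2.10 Å for C5-N7 at the transition state came out 0.14 Å too short, which counts as a hit. On the bond to the leaving oxygen: the forecast of 2.00 Å for C5-O2 came out 0.16 Å too short. On the look of the saddle point: the blind forecast that the transition state would be central holds: the saddle point is central.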